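`CC(C)C[C@@:1]1(C)[CH:8]=[CH:5][CH2:7][S:2]1(=O)=O`

I start with the drawing. C1 carries a methyl group and an isobutyl group. It is also bonded to S2 and C8. C7 is a methylene, bonded to S2 and C5. S2 carries two oxygens. C8 and C5 each hold one hydrogen and share the double bond. The ring has five atoms.

I write the step down: `CC(C)C[C@@:1]1(C)[CH:8]=[CH:5][CH2:7][S:2]1(=O)=O>>CC(C)C/[C:1](C)=[CH:8]/[CH:5]=[CH2:7].O=[S:2]=O`.

As drawn, from left to right, this step is a cheletropic loss of sulfur dioxide from a 3-sulfolene to a diene.

Now the bonds. C1-S2 breaks. C7-S2 breaks. C1-C8 rises to a double bond. C5-C7 rises to a double bond. C8-C5 drops to a single bond.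

What did a forecaster make of this? The forecaster reasoned that a fully substituted C1 would weaken C1-S2. The alkyl groups should stabilize the radical or cationic character developing at that carbon. The forecaster concluded that the barrier should fall a little below that of the simple ring.

The forecaster expected the loss of two strong carbon-sulfur bonds to weigh against the step. It reasoned that diene conjugation and the stability of sulfur dioxide would compensate for that loss. The new alkyl substitution should push the balance slightly toward the favorable side. The forecaster concluded that the step would stay on the uphill side.

Now I need an energy. Energies are given in electronic energy at ωB97M-V/def2-TZVP//B3LYP-D3(BJ)/def2-SVP in the gas phase, unless something else is named, and a barrier is counted from the reactant at its lowest located minimum.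

I begin with the bare saddle point. The calculation gives a 36.0 kcal/mol barrier in electronic energy above the reactant at its lowest located minimum at ωB97M-V/def2-TZVP//B3LYP-D3(BJ)/def2-SVP in the gas phase.

The blind forecast of 32.0 kcal/mol for the barrier in electronic energy above the reactant at its lowest located minimum at ωB97M-V/def2-TZVP//B3LYP-D3(BJ)/def2-SVP in the gas phase came out 4.0 kcal/mol too low.

I commit to that number and move one kind of energy along. Going from electronic energy to electronic energy with zero-point energy at B3LYP-D3(BJ)/def2-SVP in the gas phase lowers the barrier, counted from the reactant at its lowest located minimum, by 2.0 kcal/mol.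

Next I read a 34.5 kcal/mol barrier in enthalpy above the reactant at its lowest located minimum at ωB97M-V/def2-TZVP//B3LYP-D3(BJ)/def2-SVP in the gas phase.

Then I write down a 32.8 kcal/mol barrier in free energy (harmonic, 1 atm) above the reactant at its lowest located minimum at ωB97M-V/def2-TZVP//B3LYP-D3(BJ)/def2-SVP in the gas phase.

The low modes get their own treatment. That brings me to a 33.1 kcal/mol barrier in free energy (low modes after Grimme, 1 atm) above the reactant at its lowest located minimum at ωB97M-V/def2-TZVP//B3LYP-D3(BJ)/def2-SVP in the gas phase.

One choice remains. For a dissolved species, the standard state of a free energy is the reference concentration at which that species is counted.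

Changing the reference, I note a 32.8 kcal/mol barrier in free energy (harmonic, 1 M) above the reactant at its lowest located minimum at ωB97M-V/def2-TZVP//B3LYP-D3(BJ)/def2-SVP in the gas phase.

My last entry for this barrier is a 33.1 kcal/mol barrier in free energy (low modes after Grimme, 1 M) above the reactant at its lowest located minimum at ωB97M-V/def2-TZVP//B3LYP-D3(BJ)/def2-SVP in the gas phase.

Where does the count start? The minimum at the reactant end of the path is a starting point of its own. From there I read a 34.1 kcal/mol barrier in electronic energy above the minimum at the reactant end of the path at ωB97M-V/def2-TZVP//B3LYP-D3(BJ)/def2-SVP in the gas phase.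

Where does the step lead?

The path ends with an 11.8 kcal/mol reaction energy in electronic energy between the minima at the two ends of the path at ωB97M-V/def2-TZVP//B3LYP-D3(BJ)/def2-SVP in the gas phase.

I also note a -0.5 kcal/mol reaction energy in electronic energy between the minima at the two ends of the path at B3LYP-D3(BJ)/def2-SVP in the gas phase.

The products stand at a 15.9 kcal/mol reaction energy in electronic energy between the separate, relaxed molecules of the two sides at ωB97M-V/def2-TZVP//B3LYP-D3(BJ)/def2-SVP in the gas phase.

The blind forecast of 4.0 kcal/mol for the reaction energy in electronic energy between the separate, relaxed molecules of the two sides at ωB97M-V/def2-TZVP//B3LYP-D3(BJ)/def2-SVP in the gas phase came out 11.9 kcal/mol too low.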